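Start with what you can read off the drawings. The alkene `CC(C)[C:3]1=[CH:6]CCC1` is a five-membered ring whose double bond joins C3 and C6. C3 carries the isopropyl group, C6 carries one hydrogen, and each of the two has a ring methylene next to it. The partner `[CH2:5]=[N+:2]=[N-:9]` is diazomethane, a chain of three atoms: the methylene carbon C5, the central nitrogen N2 with a formal positive charge, and the terminal nitrogen N9 with a formal negative charge.

What can happen when you bring these two together? The ends of the chain, C5 and N9, have to reach the ends of the double bond, and you can pair them in two ways. On the path named isopropyl-bearing carbon at carbon, C5-C3 forms and N9-C6 forms: `[CH2:5]=[N+:2]=[N-:9].CC(C)[C:3]1=[CH:6]CCC1>>CC(C)[C@@:3]12CCC[C@@H:6]1[N:9]=[N:2][CH2:5]2`. On the path named isopropyl-bearing carbon at nitrogen, C5-C6 forms and N9-C3 forms: `[CH2:5]=[N+:2]=[N-:9].CC(C)[C:3]1=[CH:6]CCC1>>CC(C)[C@:3]12CCC[C@H:6]1[CH2:5][N:2]=[N:9]2`. On either path C5-N2 drops to a single bond, and C3-C6 drops to a single bond as well. No hydrogen moves. Look at the neighbours in each product. By the first pairing, C3 ends up with four carbon neighbours and C6 ends up bonded to N9. By the second pairing, C3 ends up bonded to N9 and C6 ends up bonded to C5. Each product holds a new five-membered ring with a nitrogen-nitrogen double bond in it.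

Which pairing would you back from the structures alone? Here is how a blind forecaster went about it. The forecaster thought that C6 would carry the larger coefficient in the orbital under attack. C3 was expected to be less receptive and shielded by its branched group. The forecaster reasoned that C5 would be the strongly bonding end, and that it would therefore reach for C6. The slim N9 should then close onto C3. The forecaster argued that the rival pairing would force C5 onto C3, right beside the isopropyl methyls. The forecaster judged that electronic effects and shielding would point the same way. The forecaster expected that the isopropyl-bearing carbon at nitrogen path would have the lower barrier.

Unless something else is named, an energy here is an electronic energy at ωB97M-V/def2-TZVP on geometries from B3LYP-D3(BJ)/def2-SVP in the gas phase and a barrier is counted from the separated molecules. For the barriers in the calculation, the blind forecast that the isopropyl-bearing carbon at nitrogen path would have the lower barrier does not hold: the barrier in electronic energy above the separated molecules at ωB97M-V/def2-TZVP//B3LYP-D3(BJ)/def2-SVP in the gas phase on the isopropyl-bearing carbon at nitrogen path, 18.2 kcal/mol, and that on the isopropyl-bearing carbon at carbon path, 19.1 kcal/mol, are about the same.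

Now walk each path up to its saddle point. Each transition state has its reacting atoms in a ring of five: C3, C6, C5, N2 and N9. You have two new bonds to watch there. Bond orders are Wiberg bond orders in the IAO basis and charges are IAO charges, at B3LYP-D3(BJ)/def2-SVP.

What do those two bonds look like at the top? The optimised structure has 2.29 Å for C5-C3 and 2.28 Å for N9-C6 at the transition state of the isopropyl-bearing carbon at carbon path. C5-C3 and N9-C6 are about equally far along at the transition state of the isopropyl-bearing carbon at carbon path. Turn now to the rival pairing. Its saddle point shows 2.25 Å for C5-C6 and 2.36 Å for N9-C3 at the transition state of the isopropyl-bearing carbon at nitrogen path. And how far along the reaction do these structures stand? The transition state is early in both paths.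

Next, look at the two alkene carbons themselves. For these atoms the calculation has a charge of 0.00 e on C3 at the transition state of the isopropyl-bearing carbon at carbon path and a charge of -0.17 e on C6. Beside them stand a charge of -0.01 e on C3 at the transition state of the isopropyl-bearing carbon at nitrogen path and a charge of -0.16 e on C6. What about the two ends of the chain? The two paths are about the same in the charge on C5 and the charge on N9, all at the transition state.

Back to the energies, then. How wide is the gap between the two barriers? The barrier in electronic energy above the separated molecules at ωB97M-V/def2-TZVP//B3LYP-D3(BJ)/def2-SVP in the gas phase of the isopropyl-bearing carbon at carbon path and that of the isopropyl-bearing carbon at nitrogen path lie 0.9 kcal/mol apart, which counts as about the same. The isopropyl-bearing carbon at nitrogen path and the isopropyl-bearing carbon at carbon path lie too close to name a winner.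

And the products, once the rings are closed? The reaction energy in electronic energy between the separate, relaxed molecules of the two sides at ωB97M-V/def2-TZVP//B3LYP-D3(BJ)/def2-SVP in the gas phase on the isopropyl-bearing carbon at carbon path, -39.6 kcal/mol, is higher than that on the isopropyl-bearing carbon at nitrogen path, -41.9 kcal/mol.

One last question for you: what does the gap look like at the level of the geometries? The barrier in electronic energy above the separated molecules at B3LYP-D3(BJ)/def2-SVP in the gas phase on the isopropyl-bearing carbon at nitrogen path, 13.9 kcal/mol, is lower than that on the isopropyl-bearing carbon at carbon path, 15.3 kcal/mol.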